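Study notes on this step, starting at the reactant end of the path. The reaction as drawn: `COc1ccc([N@@H+:8](C)[BH3-:4])cc1.O=[C:1]=[O:6]>>COc1ccc([N:8](C)[BH2:4])cc1.O=[CH:1][OH:6]`. The left partner is `[BH3-:4][N@H+:8](C)c1ccc(OC)cc1`. Its nitrogen N8 carries four groups: a methyl group, an aryl ring that bears a methoxy group para to N8, the hydrogen H8, and the boron B4. B4 carries three hydrogens, one of them named H4. As drawn, N8 has a formal plus charge and B4 a formal minus charge. The other partner is `O=[C:1]=[O:6]`: C1 is doubly bonded to two oxygens, and one of these is O6. Across the arrow stand `BN(C)c1ccc(OC)cc1` and `O=CO`, and neither of these has a formal charge.

The step drawn here, read from left to right, is a transfer of two hydrogens from an amine borane to carbon dioxide.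

Reading the labels across the arrow: two bonds form, H8-O6 and H4-C1, and two bonds break, H8-N8 and B4-H4. H8 moves from nitrogen to oxygen, and H4 moves from boron to carbon. C1-O6 drops to a single bond. Both hydrogens land on the same carbon dioxide unit, the former H4 on C1 and the former H8 on O6, and those two heavy atoms are bonded to each other.

Ground rules for these notes: unless something else is named, barriers are counted from the complex of the two partners and given in electronic energy, in the gas phase, at B3LYP-D3(BJ)/def2-SVP. Also, bond orders are Wiberg bond orders in the IAO basis and charges are IAO charges.

The atoms to look at are H8 and H4, each with an old partner and a new one. The point at 1% of the stretch of the path in which the bonds change has an electronic energy at B3LYP-D3(BJ)/def2-SVP in the gas phase of 8.2 kcal/mol above the complex of the two partners, with 1.69 Å for H8-O6 (bond order 0.08), 2.08 Å for H4-C1 (0.04), 1.02 Å for H8-N8 (0.80), 1.22 Å for B4-H4 (0.93).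

Where on the way does the transition state lie? The transition state is reached at 48% of the stretch of the path in which the bonds change. How high does it stand? In the calculation the climb comes out as a 22.7 kcal/mol barrier in electronic energy above the complex of the two partners at B3LYP-D3(BJ)/def2-SVP in the gas phase. Right beside it comes a 28.3 kcal/mol barrier in electronic energy above the complex of the two partners at ωB97M-V/def2-TZVP//B3LYP-D3(BJ)/def2-SVP in the gas phase.

How far have the four bonds moved at that point? At the transition state the four forming and breaking bonds stand, on average, at 57% of their change in bond order; under 40% counts as early and over 60% as late, so it is central; the per cent of the stretch measures something else, the place on the way. H8 has to leave N8 and reach O6. Do H8-N8 and H8-O6 change together or one after the other? Along the path H8-O6 and H8-N8 change together. And how do B4-H4 and H8-N8 compare at the transition state? B4-H4 is further along than H8-N8 at the transition state. Next, B4-H4 against H4-C1 at the same place? At the transition state, B4-H4 and H4-C1 are about equally far along. Along the path the bonds change in one stage.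

Now O6 and C1, the two atoms taking up the hydrogens. The point at 75% of the stretch of the path in which the bonds change has an electronic energy at B3LYP-D3(BJ)/def2-SVP in the gas phase of 13.0 kcal/mol above the complex of the two partners, with 0.99 Å for H8-O6 (bond order 0.74), 1.12 Å for H4-C1 (0.82), 1.73 Å for H8-N8 (0.11), 1.83 Å for B4-H4 (0.09). At 75% of that stretch the path is not yet at its end: the energy there lies 11.0 kcal/mol above the minimum at the product end of the path. The step as drawn comes with a 2.0 kcal/mol reaction energy in electronic energy between the minima at the two ends of the path at B3LYP-D3(BJ)/def2-SVP in the gas phase.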